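One group is swapped and nothing else. The fluoro member uses the aldehyde `O=CCF`, with a fluorine on the carbon next to the carbonyl, and the 3-fluorophenyl member uses the aldehyde `O=CCc1cccc(F)c1`, with a 3-fluorophenyl ring on that same carbon. Both aldehydes meet the same furan, `COc1ccco1`, which has a methoxy group on one of the two ring carbons beside the ring oxygen.

For the 3-fluorophenyl member the step is drawn as `CO[c:4]1o[cH:5][cH:8][cH:9]1.Fc1cccc(C[CH:6]=[O:2])c1>>CO[C@@:4]12O[C@@H:5]([CH:8]=[CH:9]1)[C@@H:6](Cc1cccc(F)c1)[O:2]2`. The fluoro member carries the same atom labels. Two bonds form: C5-C6, from a furan carbon to the carbonyl carbon, and C4-O2, from the methoxy-bearing furan carbon to the carbonyl oxygen. C8-C9 rises to a double bond, and C6-O2 drops to a single bond.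

Where does the change sit? The swapped group stands on the methylene carbon, and that carbon makes or breaks no bond in this step. The methylene carbon is joined to C6, an atom that takes a new bond. The group itself sits one carbon away from the reacting atoms.

Two things are open. How high is the barrier with each group? And at the transition state, how do the new bond at C6 and the new bond at O2 stand in each member?

The level is ωB97M-V/def2-TZVP//B3LYP-D3(BJ)/def2-SVP in the gas phase, the energies are given in electronic energy and a barrier is counted from the separated molecules, unless something else is named. In the calculation, from the fluoro member to the 3-fluorophenyl member the barrier in electronic energy above the separated molecules at ωB97M-V/def2-TZVP//B3LYP-D3(BJ)/def2-SVP in the gas phase goes up by 2.4 kcal/mol, from 10.9 kcal/mol to 13.3 kcal/mol.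

Now the transition states, one member at a time. By bond order is meant the Wiberg bond order in the IAO basis, at B3LYP-D3(BJ)/def2-SVP. In each member the reacting atoms form a ring of six atoms, endo. The changed group hangs off the carbon joined to C6. The bond to ask about is C5-C6, with C4-O2 beside it. How do the two stand in the 3-fluorophenyl member? C5-C6 is further along than C4-O2 at the transition state of the 3-fluorophenyl member. And in the fluoro member? At the transition state of the fluoro member, C4-O2 is less advanced than C5-C6.

How far have the bonds come, and how evenly? The two members are about the same in the mean share of their change in bond order that the two forming bonds have made, the share of its change in bond order that C5-C6 has made, the share of its change in bond order that C4-O2 has made and the synchronicity, all at the transition state. Where on the path does the saddle point stand? The transition state is central in both members.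

The products are `CO[C@:4]12[CH:9]=[CH:8][C@H:5](O1)[C@@H:6](Cc1cccc(F)c1)[O:2]2` and `CO[C@:4]12[CH:9]=[CH:8][C@H:5](O1)[C@@H:6](CF)[O:2]2`, with the group still on the methylene carbon beside C6. What energy separates them from their starting molecules? As computed, the reaction energy in electronic energy between the separate, relaxed molecules of the two sides at ωB97M-V/def2-TZVP//B3LYP-D3(BJ)/def2-SVP in the gas phase for the 3-fluorophenyl member, -7.3 kcal/mol, is higher than that for the fluoro member, -8.4 kcal/mol.

How far does the effect of the swap hang on the method? The calculation also has it that the barrier in electronic energy above the separated molecules at B3LYP-D3(BJ)/def2-SVP in the gas phase for the 3-fluorophenyl member, 9.6 kcal/mol, is higher than that for the fluoro member, 8.0 kcal/mol.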